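Which bonds change, atom by atom, when this ring splits into two molecules?

Start from the drawing, `O=[c:7]1[o:8][c:5](-c2ccccc2)[n:9][n:4]1-c1ccc(Cl)cc1>>O=[C:7]=[O:8].Clc1ccc([N-:4][N+:9]#[C:5]c2ccccc2)cc1`, and from the groups on the atoms that react: a phenyl group sits on C5 and a para-chlorophenyl group on N4. As drawn, from left to right, this step is a loss of carbon dioxide from a 1,3,4-oxadiazol-2(3H)-one to a nitrile imine.

Look at the molecule on the left. It is a single five-membered ring that carries two aryl groups and a carbonyl oxygen. Inside that ring, C7 is the carbonyl carbon, O8 is the ring oxygen, and N9 is a ring nitrogen drawn with a double bond to C5.

Two bonds break: C5-O8 and N4-C7. These two cuts lie on either side of the link between C7 and O8, so that link ends up in a molecule of its own and the ring is gone.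

The right-hand side holds two molecules. One is carbon dioxide, made of C7, O8 and the unlabelled oxygen, with C7 at its centre. C7-O8, a single bond in the ring, rises to a double bond. The other is the nitrile imine, an open chain of N4, N9 and C5 between the two aryl groups. C5-N9 is drawn there as a triple bond. N9 bears a formal positive charge and N4 a formal negative charge, while the ring on the left bears no formal charges. The product side holds no new bond between labelled atoms.

The two reaction energies told here are taken between the separate, relaxed molecules of the two sides, as the product side's energy less the reactant side's; energies, geometries and harmonic frequencies alike come from B3LYP-D3(BJ)/def2-SVP, gas phase; in this class one molecule becomes two; free energies are for ideal gases at 298.15 K, each species at 1 atm. This step's reaction energy is 43.7 kcal/mol in electronic energy and 27.1 kcal/mol in free energy: a correction of -16.6 kcal/mol. One molecule ends as two, so vibration has turned into free motion: the entropy term alone comes to -14.0 kcal/mol; zero-point energy and thermal enthalpy make up the other -2.6 kcal/mol of the correction. Taking every class together, over 8,144 computed steps in which one molecule becomes two, none larger than 24 non-hydrogen atoms, the corrections have their median at -15.1 kcal/mol; -17.1 kcal/mol to -13.3 kcal/mol holds four in five; so a step of no known class is estimated by its electronic reaction energy less 15.1 kcal/mol, with 2.0 kcal/mol as the margin. That margin comes from the steps counted, most of which lose a small molecule, and does not hold for every class: many steps that split a molecule take off about 18 kcal/mol. Set apart as this class, 111 counted steps show a median correction of -16.4 kcal/mol, with -16.9 kcal/mol to -15.7 kcal/mol for four in five; this step lies inside that range. On a further step of the class the estimate of the reaction energy in free energy is its electronic reaction energy less 16.4 kcal/mol, give or take 0.7 kcal/mol, as far as that range reaches from the median; both margins are on the correction between the two kinds of energy, neither on the level's own error. For this step the count of molecules alone leads to 28.6 kcal/mol, the calculation to 27.1 kcal/mol: a gap of 1.5 kcal/mol, inside the count's margin of 2.0 kcal/mol. With the class's median instead, 43.7 kcal/mol less 16.4 kcal/mol makes 27.3 kcal/mol, 0.2 kcal/mol away from the computed 27.1 kcal/mol, inside the class's margin of 0.7 kcal/mol; here the class's rule comes nearer.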